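Which groups sit on the reacting atoms of `[CH:1]#[N+:5][CH2-:8].CC(C)N(C)[C:2]#[N:7]>>CC(C)N(C)[C:2]1=[N:7][CH2:8][N:5]=[CH:1]1`? In the ylide, C1 carries one hydrogen and is joined by a triple bond to N5, which bears the formal positive charge. C8, bonded to N5, is a methylene end with the formal negative charge. In the nitrile, C2 carries an amino nitrogen bearing one methyl group and one isopropyl group, and N7 is the end of the triple bond to C2.

The step drawn here, read from left to right, is a 1,3-dipolar cycloaddition of a nitrile ylide to a nitrile.

Which bonds are new on the product side? C1-C2 forms between the hydrogen-bearing end of the ylide and the nitrile carbon, and C8-N7 forms between the methylene end and the nitrile nitrogen. No bond breaks as drawn.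

What has become of the two triple bonds? C2-N7 is drawn double in the product, and the ylide's triple bond is drawn as a double bond between its hydrogen-bearing carbon and its central nitrogen.

What is the product? It is one neutral molecule with a five-membered ring. The ring holds C1, C2, N7, C8 and N5 in that order, with C8 as its methylene between the two nitrogens and the amino group on C2.

The energies are electronic, in the gas phase; one set of geometries, optimised at B3LYP-D3(BJ)/def2-SVP, serves both levels; reaction energies are differences between the separate, relaxed molecules of the two sides.

This step's reaction energy reads -68.3 kcal/mol at B3LYP-D3(BJ)/def2-SVP and -70.6 kcal/mol at ωB97M-V/def2-TZVP; the shift is -2.3 kcal/mol.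

Within the class, over 39 counted steps, the same change of level shifts the reaction energy by -2.9 kcal/mol in the median, by -3.7 kcal/mol to -2.3 kcal/mol in eight of ten; among those counted, this step lies at the upper end of that span.

With a further step of this class in hand, the reaction energy at ωB97M-V/def2-TZVP is estimated as the one at B3LYP-D3(BJ)/def2-SVP less 2.9 kcal/mol, with a margin of 0.8 kcal/mol, as far as that span reaches from the median; the margin is on the shift between the two levels alone, not on how accurate either level is.

For this step the rule yields -68.3 kcal/mol less 2.9 kcal/mol, that is -71.2 kcal/mol; the value computed at ωB97M-V/def2-TZVP is -70.6 kcal/mol, 0.6 kcal/mol away, inside the margin.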